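Start with the drawing: `C/[CH:8]=[CH:9]/[CH:2]=[CH:1]/COC/[CH:4]=[CH:7]/F>>C[C@H:8]1[CH:9]=[CH:2][C@H:1]2COC[C@@H:4]2[C@H:7]1F`. C8 carries a methyl group and C7 carries the fluorine atom. C1 and C4 each carry a methylene group, and those two methylene groups are joined through the ether oxygen, so a chain of three atoms ties C1 to C4. C9 and C2, the inner carbons of the run from C8 to C1, carry only hydrogen.

As drawn, from left to right, this step is an intramolecular Diels-Alder reaction.

Two bonds form, C8-C7 and C1-C4. C8-C9 drops to a single bond, C2-C1 drops to a single bond, C7-C4 drops to a single bond, and C9-C2 rises to a double bond. The drawn product has a six-membered carbocycle fused to a five-membered ring that holds the oxygen. The carbocycle runs C8, C9, C2, C1, C4, C7 and back to C8. C8-C7 joins the methyl-bearing carbon to the fluorine-bearing carbon, while C1-C4 joins the two carbons that carry the chain. The drawing leaves open how high the barrier is, where the transition state lies and how the two new bonds share the path.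

Convention for the energies: unless the sentence names something else, read every energy as electronic energy at B3LYP-D3(BJ)/def2-SVP in the gas phase and every barrier as measured from the minimum at the reactant end of the path. For the bonds, charges are IAO charges and bond orders are Wiberg bond orders in the IAO basis.

Look at the distances across C8-C7 and C1-C4. 25% of the way along the stretch of the path in which the bonds change, the electronic energy at B3LYP-D3(BJ)/def2-SVP in the gas phase lies 18.5 kcal/mol above the minimum at the reactant end of the path; C8-C7 measures 2.51 Å (bond order 0.14), C1-C4 measures 2.35 Å (0.16).

How high is the barrier? The calculation gives a 21.7 kcal/mol barrier at B3LYP-D3(BJ)/def2-SVP in the gas phase, in electronic energy, above the minimum at the reactant end of the path. Beside it stands a 25.8 kcal/mol barrier at ωB97M-V/def2-TZVP//B3LYP-D3(BJ)/def2-SVP in the gas phase, in electronic energy, above the minimum at the reactant end of the path.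

Where on the path does the transition state lie? 43% of the stretch of the path in which the bonds change lies before the transition state. The ring fusion at C1-C4 is trans at the saddle point.

Do C8-C7 and C1-C4 change together or one after the other? Along the path C1-C4 and C8-C7 change together. Which of the two new bonds has come further at the saddle point? At the transition state, C1-C4 and C8-C7 are about equally far along. Each new bond taken alone: C8-C7 is half changed at 54% of the stretch of the path in which the bonds change, and C1-C4 is half changed at 53% of that stretch.

How far have the forming bonds come at the transition state? Early or late is judged here by the bond orders: on average the two forming bonds have come 34% of their way at the transition state (early under 40%, late over 60%), which makes it early; the place on the way, in per cent of the stretch, is a second measure. The path has a single stage.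

Back to the distances across C8-C7 and C1-C4. 51% of the way along the stretch of the path in which the bonds change, the electronic energy at B3LYP-D3(BJ)/def2-SVP in the gas phase lies 20.9 kcal/mol above the minimum at the reactant end of the path; C8-C7 measures 2.23 Å (bond order 0.43), C1-C4 measures 2.11 Å (0.45). The point at 51% of that stretch is not the path's end: its energy stands 53.7 kcal/mol above the minimum at the product end of the path. The step as drawn has a -32.8 kcal/mol reaction energy at B3LYP-D3(BJ)/def2-SVP in the gas phase, in electronic energy, between the minima at the two ends of the path.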